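`COC(=O)[C:3]1=[C:1](c2cccnc2)[O:5][C:10](=[O:9])[C:6]1=[O:7]`

Let us start with what is drawn on the board. The five-membered ring holds O5, C10, C6, C3 and C1. C10 carries the carbonyl oxygen O9 and is bonded to the ring oxygen O5 and to C6, which carries O7. C3 bears the ester group and C1 bears the pyridyl group. We write the whole step out: `COC(=O)[C:3]1=[C:1](c2cccnc2)[O:5][C:10](=[O:9])[C:6]1=[O:7]>>COC(=O)[C:3]([C:1](c1cccnc1)=[O:5])=[C:6]=[O:7].[C-:10]#[O+:9]`.

The step drawn here, read from left to right, is a loss of carbon monoxide from a furan-2,3-dione to an alpha-oxoketene.

Two bonds break, O5-C10 and C10-C6, and C10 leaves with O9 as carbon monoxide. In the drawn product O5-C1 rises to a double bond, C3-C1 drops to a single bond, C6-C3 rises to a double bond and C10-O9 rises to a triple bond.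

What should we look for from these structures? The forecaster reasoned that departing carbon monoxide would offset much of the cost of the broken bonds. The pyridyl group and the ester group should help through conjugation with the emerging ketene framework. It reasoned that the two adjacent carbonyls would repel each other and so ease the step. The forecaster reasoned that two single bonds breaking in one motion would still exact a price. For the overall step the forecaster judged that the triple bond of carbon monoxide and the conjugated product would fall short of repaying the broken single bonds and the ring's lost delocalisation, so the reaction energy should come out positive.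

Before we write any energy on the board, we fix the convention: energies are given in electronic energy at ωB97M-V/def2-TZVP//B3LYP-D3(BJ)/def2-SVP in the gas phase, unless something else is named, and a barrier is counted from the reactant at its lowest located minimum. For the climb to the saddle point, the calculation finds a barrier of 27.5 kcal/mol in electronic energy above the reactant at its lowest located minimum at ωB97M-V/def2-TZVP//B3LYP-D3(BJ)/def2-SVP in the gas phase.

The blind forecast of 31.0 kcal/mol for the barrier in electronic energy above the reactant at its lowest located minimum at ωB97M-V/def2-TZVP//B3LYP-D3(BJ)/def2-SVP in the gas phase came out 3.5 kcal/mol too high.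

Now we go through the kinds of energy. Zero-point energy is the vibrational energy that a molecule keeps even at absolute zero. With that term included, we arrive at a barrier of 24.5 kcal/mol in electronic energy with zero-point energy above the reactant at its lowest located minimum at ωB97M-V/def2-TZVP//B3LYP-D3(BJ)/def2-SVP in the gas phase. Enthalpy comes next, with a barrier of 25.2 kcal/mol in enthalpy above the reactant at its lowest located minimum at ωB97M-V/def2-TZVP//B3LYP-D3(BJ)/def2-SVP in the gas phase. For free energy we write a barrier of 23.4 kcal/mol in free energy (harmonic, 1 atm) above the reactant at its lowest located minimum at ωB97M-V/def2-TZVP//B3LYP-D3(BJ)/def2-SVP in the gas phase. The treatment of the low modes brings us to a barrier of 23.7 kcal/mol in free energy (low modes after Grimme, 1 atm) above the reactant at its lowest located minimum at ωB97M-V/def2-TZVP//B3LYP-D3(BJ)/def2-SVP in the gas phase. Turning to the standard state, we have a barrier of 23.4 kcal/mol in free energy (harmonic, 1 M) above the reactant at its lowest located minimum at ωB97M-V/def2-TZVP//B3LYP-D3(BJ)/def2-SVP in the gas phase. With the low modes treated as well, we reach a barrier of 23.7 kcal/mol in free energy (low modes after Grimme, 1 M) above the reactant at its lowest located minimum at ωB97M-V/def2-TZVP//B3LYP-D3(BJ)/def2-SVP in the gas phase.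

Next we keep the structures as they are and change the method: on the geometries optimised at B3LYP-D3(BJ)/def2-SVP, the saddle point's and those of the minima on both sides, the barrier in electronic energy above the reactant at its lowest located minimum in the gas phase comes to 30.1 kcal/mol at B3LYP-D3(BJ)/def2-SVP, 27.2 kcal/mol at M06-2X/6-311+G(d,p), 30.7 kcal/mol at M06-2X/6-31G(d), 32.9 kcal/mol at PBE0-D3(BJ)/def2-TZVP and 27.5 kcal/mol at ωB97M-V/def2-TZVP. We can also read each method against the one that made the geometries. Set against B3LYP-D3(BJ)/def2-SVP, M06-2X/6-311+G(d,p)//B3LYP-D3(BJ)/def2-SVP lowers the barrier, counted from the reactant at its lowest located minimum, by 2.9 kcal/mol, both in electronic energy in the gas phase. In the same comparison, set against B3LYP-D3(BJ)/def2-SVP, M06-2X/6-31G(d)//B3LYP-D3(BJ)/def2-SVP moves the barrier, counted from the reactant at its lowest located minimum, by 0.6 kcal/mol, which counts as about the same, both in electronic energy in the gas phase. Finally, set against B3LYP-D3(BJ)/def2-SVP, PBE0-D3(BJ)/def2-TZVP//B3LYP-D3(BJ)/def2-SVP raises the barrier, counted from the reactant at its lowest located minimum, by 2.8 kcal/mol, both in electronic energy in the gas phase.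

Where does the step lead? The path ends with a reaction energy of 8.9 kcal/mol in electronic energy between the minima at the two ends of the path at ωB97M-V/def2-TZVP//B3LYP-D3(BJ)/def2-SVP in the gas phase. The geometry method has a reaction energy of 16.8 kcal/mol in electronic energy between the minima at the two ends of the path at B3LYP-D3(BJ)/def2-SVP in the gas phase. We then have a reaction energy of 11.4 kcal/mol in electronic energy between the separate, relaxed molecules of the two sides at ωB97M-V/def2-TZVP//B3LYP-D3(BJ)/def2-SVP in the gas phase.

The blind forecast of 7.0 kcal/mol for the reaction energy in electronic energy between the separate, relaxed molecules of the two sides at ωB97M-V/def2-TZVP//B3LYP-D3(BJ)/def2-SVP in the gas phase came out 4.4 kcal/mol too low.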